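A: Read the structure `C/[CH:4]=[CH:6]/[CH2:1][O:8]/[CH:7]=[CH:5]/C(N)=O` as drawn. C4 carries a methyl group, C5 carries a primary amide group, and O8 links the methylene C1 to the vinyl carbon C7.
B: Which bonds must change to reach `C[C@@H:4]([CH:6]=[CH2:1])[C@@H:5](C(N)=O)[CH:7]=[O:8]`?
A: C5-C4 forms and O8-C1 breaks. C7-O8 rises to a double bond, C1-C6 rises to a double bond, C5-C7 drops to a single bond, and C6-C4 drops to a single bond. The reacting atoms form a ring of six atoms at the transition state, a chair.
B: What would one expect for the height?
A: The forecaster reasoned that the amide group on C5 should ease the making of the new carbon-carbon bond. It reasoned that the methyl group would cost next to nothing in the chair. The barrier was therefore expected to lie below that of an unsubstituted allyl vinyl ether.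
B: And the energy of the reaction?
A: The forecaster thought that trading an ether for an aldehyde should pay well. It argued that the reactant's conjugation of amide, alkene and oxygen would be given up, so the release was expected to be smaller than for a simple substrate.
B: Fix the convention before any value.
A: For everything that comes now, the level is ωB97M-V/def2-TZVP//B3LYP-D3(BJ)/def2-SVP in the gas phase and the energies are given in electronic energy, unless something else is named; a barrier is counted from the reactant at its lowest located minimum. The saddle point stands at a barrier in electronic energy above the reactant at its lowest located minimum at ωB97M-V/def2-TZVP//B3LYP-D3(BJ)/def2-SVP in the gas phase that comes to 32.0 kcal/mol.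
B: On that height, the blind forecast of 26.0 kcal/mol for the barrier in electronic energy above the reactant at its lowest located minimum at ωB97M-V/def2-TZVP//B3LYP-D3(BJ)/def2-SVP in the gas phase came out 6.0 kcal/mol too low.
A: The blind forecast of -16.0 kcal/mol for the reaction energy in electronic energy between the separate, relaxed molecules of the two sides at ωB97M-V/def2-TZVP//B3LYP-D3(BJ)/def2-SVP in the gas phase came out 3.3 kcal/mol too low.
B: Now walk through the kinds of energy. What is zero-point energy?
A: It is the vibrational energy that a molecule keeps even in its lowest vibrational state.
B: Its effect on this step?
A: Going from electronic energy to electronic energy with zero-point energy at B3LYP-D3(BJ)/def2-SVP in the gas phase lowers the barrier, counted from the reactant at its lowest located minimum, by 1.2 kcal/mol.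
B: Next the thermal part.
A: Going from electronic energy to enthalpy at B3LYP-D3(BJ)/def2-SVP in the gas phase lowers the barrier, counted from the reactant at its lowest located minimum, by 1.8 kcal/mol.
B: Then the free energy, with harmonic modes.
A: Going from electronic energy to free energy (harmonic, 1 atm) at B3LYP-D3(BJ)/def2-SVP in the gas phase moves the barrier, counted from the reactant at its lowest located minimum, by 0.4 kcal/mol, which counts as about the same.
B: With the low modes treated after Grimme?
A: That treatment yields a barrier in free energy (low modes after Grimme, 1 atm) above the reactant at its lowest located minimum at ωB97M-V/def2-TZVP//B3LYP-D3(BJ)/def2-SVP in the gas phase that comes to 31.9 kcal/mol.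
B: And the other standard state?
A: There the calculation has a barrier in free energy (harmonic, 1 M) above the reactant at its lowest located minimum at ωB97M-V/def2-TZVP//B3LYP-D3(BJ)/def2-SVP in the gas phase that comes to 32.4 kcal/mol.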